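The forecaster could see the two drawn structures and the list of bonds that change; it could see no energy, no length and no bond order. The reactant is `C/C=N/[CH2:3][N:1]([O-:6])[C:7]#[O+]` and the product is `C/C=N/[CH2:3][C:7](=O)[N:1]=[O:6]`. As drawn, the reactant carries a negative formal charge on O6 and a positive one on the oxygen attached to C7, while the product carries no formal charges at all. The methylene carbon C3 sits on N1 at the start and on C7 at the end. In the course of this, C3-N1 breaks and C3-C7 forms. The migrating carbon has the nitrogen of an imine group as its other neighbour.

From this the forecaster reasoned that wiping out the charge separation should release a great deal of energy. It reasoned that a step of that kind should have a transition state that comes early and still looks like the reactant. The forecaster thought that any positive or radical character on C3 would be spread into the neighbouring imine double bond, and that this would ease the loosening of the old bond. The forecaster pictured C7 as a willing acceptor for the incoming carbon, and it thought that the oxide on N1 would push electrons toward nitrogen as the methylene group departs. The barrier was expected to be lower than a shift between neutral saturated centres would need. Some cost was still expected, since the forecaster thought the old bond would have to stretch before the new one could pay anything back. For an early saddle point the forecaster expected the breaking bond to be only moderately stretched, and it expected the forming contact to be still long.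

Now to the geometry of the computed saddle point, where the reacting atoms C3, N1 and C7 form a ring of three atoms. The bond that has to go starts with C3-N1 measuring 1.47 Å at the reactant end of the path, and the optimised saddle point has C3-N1 measuring 2.17 Å at the transition state. The forecast of 1.75 Å for C3-N1 was 0.42 Å too short. The new contact shows up as C3-C7 measuring 2.28 Å, on its way to C3-C7 measuring 1.52 Å at the product end of the path. On that distance, the blind forecast of 2.05 Å for C3-C7 at the transition state was 0.23 Å too short.

How far each bond has come is a question for bond orders; by bond order is meant the Wiberg bond order in the IAO basis, by charge the IAO charge, at B3LYP-D3(BJ)/def2-SVP. In the calculation C3-N1 stands at 74% of its change in bond order at the transition state, while C3-C7 stands at 19% of its change in bond order. Put on one scale, on average the two forming and breaking bonds stand at 46% of their change in bond order. As to where the saddle point lies along the way, the blind forecast that the transition state would be early does not hold: this is a central transition state.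

That leaves the height of the climb. A word on conventions: barriers are counted from the minimum at the reactant end of the path; unless something else is named they are given in electronic energy, in the gas phase, at ωB97M-V/def2-TZVP//B3LYP-D3(BJ)/def2-SVP. The end-to-end balance is a reaction energy in electronic energy between the minima at the two ends of the path at ωB97M-V/def2-TZVP//B3LYP-D3(BJ)/def2-SVP in the gas phase that comes to -14.3 kcal/mol. For the shift itself the calculation finds a 30.8 kcal/mol barrier in electronic energy above the minimum at the reactant end of the path at ωB97M-V/def2-TZVP//B3LYP-D3(BJ)/def2-SVP in the gas phase. Against this number, the blind forecast of 18.0 kcal/mol for the barrier in electronic energy above the minimum at the reactant end of the path at ωB97M-V/def2-TZVP//B3LYP-D3(BJ)/def2-SVP in the gas phase was 12.8 kcal/mol too low.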